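Bonds to make in `C[c:8]1[n:7][n:3][cH:4][n:9][n:1]1.C[C:6]#[C:10]Br>>C[C@@:8]12[N:7]=[N:3][C@@H:4]([N:9]=[N:1]1)[C:10](Br)=[C:6]2C`: C8-C6 and C4-C10; none has to break outright. The step drawn here, read from left to right, is a Diels-Alder reaction of an azine with an alkyne.

Left side, two molecules. The azine is a six-membered ring of two carbons and four nitrogens, running C8, N7, N3, C4, N9, N1 and back to C8, with a methyl group on C8 and a hydrogen on C4. C8 and C4 stand opposite each other in that ring, with two nitrogens on each path between them. The alkyne has a methyl group on C6 and a bromine on C10. New bond C8-C6 links the two methyl-bearing carbons, and new bond C4-C10 links the hydrogen-bearing carbon to the bromine-bearing one.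

Right side, one molecule: a bicycle with C8 and C4 as bridgeheads and three two-atom bridges, namely N7 and N3, N1 and N9, C6 and C10. C8-N1, C8-N7, N9-C4 and N3-C4 each drop to a single bond. N1-N9 and N7-N3 each rise to a double bond. C6-C10, a triple bond on the left, is a double bond on the right. C8 now carries its methyl group, N7, N1 and C6; C4 carries its hydrogen, N3, N9 and C10.

The energies are electronic, in the gas phase; the geometries come from B3LYP-D3(BJ)/def2-SVP and stay the same at both levels; reaction energies are differences between the separate, relaxed molecules of the two sides. The reaction energy of this step is -32.9 kcal/mol at B3LYP/def2-SVP, -43.0 kcal/mol at B3LYP-D3(BJ)/def2-SVP: a shift of -10.1 kcal/mol. In this class, with 182 steps counted, the median shift is -8.8 kcal/mol and eight of ten fall between -11.0 kcal/mol and -6.9 kcal/mol; among those counted, this step lies inside that span. On a further step of the class, take 8.8 kcal/mol off the value at B3LYP/def2-SVP, and the result estimates that step's reaction energy at B3LYP-D3(BJ)/def2-SVP, allowing 2.2 kcal/mol, as far as that span reaches from the median; such a margin covers the move from one level to the other and says nothing of the error left at the second. Worked on this step, -32.9 kcal/mol less 8.8 kcal/mol makes -41.7 kcal/mol; the calculation at B3LYP-D3(BJ)/def2-SVP has -43.0 kcal/mol; the two values lie 1.3 kcal/mol apart, inside the margin; without the median shift the two values lie 10.1 kcal/mol apart.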